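First thought on seeing `O[O:5][CH2:8][CH:3](O)[CH3:4]>>O[O:5][CH:3](O)[CH2:8][CH3:4]`: two groups trade places across one carbon-carbon bond. In the reactant, C3 carries the hydroxyl group and the methyl carbon C4, and its neighbour C8 carries the hydroperoxy group through O5. In the product, C3 carries the hydroxyl group and the hydroperoxy group, and C4 sits on C8, which makes an ethyl chain. The C8-O5 bond breaks and the C3-O5 bond forms. The C3-C4 bond breaks and the C8-C4 bond forms. The bond joining C3 and C8 stays in place, and the four changing bonds link just four atoms: O5, C3, C8 and C4.

The forecaster pictured O5 and C4 each bridging C3 and C8 at once. It reasoned that no radical or ionic intermediate would be there to ease the passage. It argued that a closed-shell neutral molecule would offer no empty orbital to assist, and that the electronic change would be essentially forbidden in the pericyclic sense. The hydroxyl group on C3 was thought to help a little by donating toward C3 as O5 came in. The forecaster judged methyl a poor migrating group, and it expected the methyl shift to dominate the barrier. A carbon bridging two carbons should also be unfavourable.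

For the geometry, the forecaster expected O5 to sit roughly midway between C3 and C8. It expected the forming C3-O5 bond to be slightly longer than the breaking C8-O5 bond, because the hydroxyl group should stabilise a looser arrangement at C3. The forecaster concluded that the transition state would be central, given a product expected somewhat lower than the reactant and bridging expected close to symmetric.

Now for the calculation. The level is ωB97M-V/def2-TZVP//B3LYP-D3(BJ)/def2-SVP in the gas phase and the energies are given in electronic energy, unless something else is named; a barrier is counted from the minimum at the reactant end of the path. The saddle point has a single imaginary frequency of 924i cm-1. The climb to it comes out as a barrier of 97.9 kcal/mol in electronic energy above the minimum at the reactant end of the path at ωB97M-V/def2-TZVP//B3LYP-D3(BJ)/def2-SVP in the gas phase. The blind forecast of 75.0 kcal/mol for the barrier in electronic energy above the minimum at the reactant end of the path at ωB97M-V/def2-TZVP//B3LYP-D3(BJ)/def2-SVP in the gas phase was 22.9 kcal/mol too low. Between `CC(O)COO` and `CCC(O)OO` stands a reaction energy of -7.2 kcal/mol in electronic energy between the minima at the two ends of the path at ωB97M-V/def2-TZVP//B3LYP-D3(BJ)/def2-SVP in the gas phase.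

Next, the oxygen and its new partner. The optimised structures have C3-O5 at 1.44 Å at the product end of the path and C3-O5 at 2.25 Å at the transition state. The forecast of 2.02 Å for C3-O5 was 0.23 Å too short. The oxygen's old bond comes next, with C8-O5 at 1.41 Å at the reactant end of the path and C8-O5 at 2.04 Å at the transition state. For that breaking bond, the forecast of 1.95 Å for C8-O5 was 0.09 Å too short, which counts as a hit. On the methyl side, the path has C3-C4 at 1.53 Å at the reactant end of the path and C3-C4 at 2.19 Å at the transition state. The methyl carbon's new bond has C8-C4 at 2.07 Å and C8-C4 at 1.53 Å at the product end of the path.

How far has each bond come at the saddle point? By bond order is meant the Wiberg bond order in the IAO basis, by charge the IAO charge, at B3LYP-D3(BJ)/def2-SVP. The oxygen carries -0.22 e on O5 at the reactant end of the path and -0.47 e on O5 at the transition state. The methyl carbon carries -0.40 e on C4 at the reactant end of the path and -0.50 e on C4 at the transition state. Of the two bonds being made, the bond order of C8-C4 at the transition state, 0.41, is larger than that of C3-O5, 0.16. Of the two being broken, the bond order of C3-C4 at the transition state, 0.32, and that of C8-O5, 0.31, are about the same. C8-O5 has made 70% of its change in bond order at the transition state, and C3-C4 has made 69% of its change in bond order. C8-C4 has made 40% of its change in bond order, and C3-O5 has made 15% of its change in bond order. Along the reaction coordinate, along the path C8-O5 changes before C3-O5. In the motion across the saddle point, C8-C4 makes up 36% of the stretching of the four forming and breaking bonds in the imaginary mode, and C8-O5 makes up 32% of the stretching of the four forming and breaking bonds in the imaginary mode. The path has a single stage. On average the four forming and breaking bonds stand at 49% of their change in bond order at the transition state. As to the look of the saddle point, the blind forecast that the transition state would be central holds: the saddle point is central.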